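The ring of atoms in which the bonds change holds six atoms at the saddle point, and it can be read off this reaction: `N=[C:2]=[CH2:6].C[CH2:4][NH:5]O>>[H]/N=[CH:2]\[CH3:6].C/[CH:4]=[N:5]/O`. In this step, as in every member of its class, two carbon-hydrogen bonds form, a carbon-hydrogen bond breaks, a hydrogen-nitrogen bond breaks, a carbon-nitrogen single bond becomes a double bond and a carbon-carbon double bond becomes a single bond; the members are steps that start from two molecules, all from a public data set and recomputed here. Of a structure only the changing bonds, and which of them have an atom in common, decide on membership; 10 non-hydrogen atoms is the largest member's size.

One molecule, `[CH2:6]=[C:2]=N`, is a chain of three heavy atoms: C6 is a methylene end, double-bonded to C2, and C2 bears no hydrogen and is double-bonded on its other side to a nitrogen with one hydrogen. The other molecule, `C[CH2:4][NH:5]O`, is a hydroxylamine with an ethyl group on nitrogen. C4 is the methylene carbon of that ethyl group and bears a methyl group, N5 and two hydrogens, one of them H4. N5 bears C4, a hydroxyl group and H5. The C4-H4 bond breaks and C2-H4 forms. The N5-H5 bond breaks and C6-H5 forms. C4-N5 rises to a double bond, and C6-C2 drops to a single bond. C6 is now a methyl group on C2, which bears the former H4, in `[H]/N=C\C`, an imine; C4 bears one hydrogen and N5 no hydrogen in `C/C=N/O`, an oxime.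

In this class two molecules meet at the saddle point; level, geometries and harmonic frequencies: B3LYP-D3(BJ)/def2-SVP; ideal gases, 298.15 K, 1 atm each; barriers count from the separated molecules. Zero-point energy, thermal enthalpy and entropy all change on the way up; the first two changes, and minus the temperature times the third, make the electronic barrier a free energy of activation. This step's barrier is 35.3 kcal/mol in electronic energy and 43.6 kcal/mol in free energy: a correction of +8.3 kcal/mol. At the saddle point the two partners travel and tumble as one body; the free motion that is lost shows in the entropy term, +12.3 kcal/mol by itself. Over 51 counted steps of the class: a median correction of +8.4 kcal/mol, +7.5 kcal/mol to +9.2 kcal/mol for four in five; this step's correction lies inside that range. Adding 8.4 kcal/mol to the electronic barrier of each of these steps gave the one in free energy to within 0.9 kcal/mol in at least four cases in five: the margin to keep. For this step the sum is 43.7 kcal/mol, the computed barrier 43.6 kcal/mol: a gap of 0.1 kcal/mol, inside the margin. This step's electronic barrier is better taken from ωB97M-V/def2-TZVP, which on the same geometries gives 46.0 kcal/mol.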